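The bonds to be made and broken stand in `C1CC([S@:5]([CH2:7][CH:3]=[CH2:2])=[O:1])C1>>C1CC([S:5][O:1][CH2:2][CH:3]=[CH2:7])C1`: C2-O1 forms and C7-S5 breaks. The step drawn here, read from left to right, is a [2,3]-sigmatropic rearrangement of an allylic sulfoxide or selenoxide (the Mislow-Evans type). The reactant is an allyl cyclobutyl sulfoxide. Its sulfur, S5, is a stereocentre as drawn and carries O1, the methylene carbon C7 of the allyl chain and one carbon of a ring of four carbons. In that chain C7 is bonded to C3, and C3 is double-bonded to the methylene end C2. The product is a sulfenate ester, and its sulfur carries no stereo mark. C3-C7 rises to a double bond. C2-C3 drops to a single bond. S5-O1 drops to a single bond. At the saddle point the reacting atoms form a ring of five atoms. The level is B3LYP-D3(BJ)/def2-SVP throughout, and the kind of energy is electronic; no structure was relaxed in a solvent model: each such model acts on the gas-phase geometries as they are; each barrier stands above the reactant at its lowest located minimum. This step's barrier stands at 14.6 kcal/mol in the gas phase and at 16.2 kcal/mol in a conductor-like polarizable continuum model of toluene, and the shift is +1.6 kcal/mol. Among the steps counted for the class, 157 in all, a median shift of +1.5 kcal/mol is found, and a span of +1.0 kcal/mol to +1.8 kcal/mol for eight of ten; this step belongs to those counted and lies within that span. Turning to a further step of this class, its barrier in the gas phase plus 1.5 kcal/mol stands for the one in the conductor-like model of toluene; the margin on that is 0.5 kcal/mol, the span's greatest distance from the median; what the margin covers is the shift's spread among the counted steps, not a model's error. Carried out on this step, the rule gives 14.6 kcal/mol plus 1.5 kcal/mol, that is 16.1 kcal/mol, and the calculation in the conductor-like model of toluene has 16.2 kcal/mol; the gap, 0.1 kcal/mol, lies inside the margin; the barrier in the gas phase, left as it is, lies 1.6 kcal/mol from the value computed in the conductor-like model of toluene. With the geometries unchanged, a better level, ωB97M-V/def2-TZVP, gives this step a gas-phase barrier of 27.8 kcal/mol.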